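The step under discussion is drawn as `C[Si](C)(C)O/[CH:7]=[CH:6]/[CH2:5][SiH3:3]>>C[Si](C)(C)O[C@H:7]([CH:6]=[CH2:5])[SiH3:3]`. On the left, Si3 carries three hydrogens and sits on the methylene carbon C5. C5 is joined to C6, and C6 is double-bonded to C7, which carries one hydrogen and an oxygen bearing a trimethylsilyl group. On the right, Si3 sits on C7, next to that same oxygen, and C6 and C5 make up a terminal vinyl group. C7 is now a stereocentre with four different substituents: hydrogen, oxygen, Si3 and C6. The chain C5, C6, C7 keeps its connectivity across the arrow, and Si3 keeps its three hydrogens. The trimethylsilyl silicon stays on its oxygen, and that oxygen stays on C7.

As drawn, from left to right, this step is a 1,3-silyl shift of an allylsilane.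

As drawn, two bonds at silicon are involved: Si3-C7 forms and Si3-C5 breaks. In the same step, C6-C7 drops to a single bond and C5-C6 rises to a double bond. The drawings leave open where the transition state lies and what the climb to it costs, and these are matters for the calculation. Two conventions apply throughout: energies are given in electronic energy at B3LYP-D3(BJ)/def2-SVP in the gas phase, unless something else is named, and a barrier is counted from the minimum at the reactant end of the path, and bond orders are Wiberg bond orders in the IAO basis.

The path runs in one stage. The atoms to look at along it are Si3, C5 and C7. At 1% of the stretch of the path in which the bonds change the electronic energy at B3LYP-D3(BJ)/def2-SVP in the gas phase is 26.0 kcal/mol above the minimum at the reactant end of the path, with Si3-C7 at 2.71 Å (bond order 0.04), Si3-C5 at 1.93 Å (0.84).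

Where does the transition state lie? The transition state lies at 52% of the stretch of the path in which the bonds change. There the bonds to read are again those at Si3, Si3-C7 and Si3-C5. At 52% of the stretch of the path in which the bonds change the electronic energy at B3LYP-D3(BJ)/def2-SVP in the gas phase is 55.5 kcal/mol above the minimum at the reactant end of the path, with Si3-C7 at 2.29 Å (bond order 0.27), Si3-C5 at 2.36 Å (0.24).

How high is the barrier at that point? The calculation gives a barrier of 55.5 kcal/mol in electronic energy above the minimum at the reactant end of the path at B3LYP-D3(BJ)/def2-SVP in the gas phase. Beside it stands a barrier of 53.7 kcal/mol in electronic energy above the minimum at the reactant end of the path at ωB97M-V/def2-TZVP//B3LYP-D3(BJ)/def2-SVP in the gas phase.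

How far have the bond changes come at the transition state? Judged by how far the bond changes have come at the transition state, 53% on average (under 40% early, over 60% late), the transition state is central; the per cent of the stretch says where it lies on the way, which is another measure.

The next point again concerns C5 and C7, each measured from Si3. At 74% of the stretch of the path in which the bonds change the electronic energy at B3LYP-D3(BJ)/def2-SVP in the gas phase is 45.0 kcal/mol above the minimum at the reactant end of the path, with Si3-C7 at 2.10 Å (bond order 0.62), Si3-C5 at 2.56 Å (0.09). The point at 74% of that stretch is not the path's end: its energy stands 36.8 kcal/mol above the minimum at the product end of the path. The step as a whole carries an 8.2 kcal/mol reaction energy in electronic energy between the minima at the two ends of the path at B3LYP-D3(BJ)/def2-SVP in the gas phase.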